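`C[O:9][C:4]1(N)C[O:8][CH2:5]1`

A methoxy group and an amino group share one carbon of a four-membered ring, C4. Its neighbour in the ring, C5, is a methylene bonded to the ring oxygen O8, and an unlabelled methylene closes this oxetane by joining O8 to C4. The step, with its labelled atoms, is `C[O:9][C:4]1(N)C[O:8][CH2:5]1>>C[O:9][CH2:5][C@:4]1(N)C[O:8]1`.

Sorted by what happens to the bonds, this step stands with steps that start from one molecule, from two public data sets, recomputed at one level, in which likewise two carbon-oxygen bonds form and two carbon-oxygen bonds break. Of a structure only the changing bonds, and which of them have an atom in common, decide on membership; 9 non-hydrogen atoms is the largest member's size.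

Which bonds change, and between which atoms? The oxygens O8 and O9 exchange their carbons. C4-O9 is the bond from the ring carbon to the methoxy oxygen, and it breaks. C5-O8 is a bond of the oxetane, and it breaks as well. C4-O8 forms between the ring oxygen and the carbon bearing the amino group. C5-O9 forms between the methoxy oxygen and the methylene C5.

How do the reacting atoms stand at the saddle point? C4, O9, C5 and O8 form a ring of four atoms there.

What is new in the product? It is an epoxide, with a three-membered ring of C4, O8 and the unlabelled methylene. C4 now carries O8, the amino group and C5, in a configuration defined as drawn, and C5 is a methylene bearing the methoxy oxygen O9.

One level throughout, B3LYP-D3(BJ)/def2-SVP, gas phase, geometries and harmonic frequencies included; in this class one molecule passes through the saddle point; each barrier is taken from the minimum at the reactant end of the path. Vibrations keep half a quantum each even at absolute zero: the zero-point energy; its change on the way to the saddle point goes into the barrier. This step's barrier is 72.7 kcal/mol in electronic energy and 69.2 kcal/mol with zero-point energy: a correction of -3.5 kcal/mol. 127 of this class's steps give a median correction of -3.4 kcal/mol; their middle four fifths span -4.2 kcal/mol to -2.8 kcal/mol; the step told here lies inside that range. The rule to carry over: electronic barrier less 3.4 kcal/mol gives the barrier with zero-point energy, within 0.8 kcal/mol for at least four in five counted steps. Here: 69.3 kcal/mol with the median correction, 69.2 kcal/mol by the calculation: 0.1 kcal/mol apart, inside the margin.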